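The bonds to make and break come straight from the drawing, `CS[C:8](=[S:7])[O:2][C:3]1([CH3:9])CCC1>>CS[C:8]([SH:7])=[O:2].C1C[C:3](=[CH2:9])C1`: H9-S7 forms, H9-C9 breaks and C3-O2 breaks. As drawn, from left to right, this step is a Chugaev elimination.

I read the reactant atom by atom. C3 stands in a four-membered ring and carries O2 and the methyl carbon C9. H9 is bonded to C9. O2 is bonded to C8, and C8 bears S7 through a double bond and also carries a methylthio group. Now I commit to the changes on the product side. C9-C3 rises to a double bond in `[CH2:9]=[C:3]1CCC1`. O2-C8 rises to a double bond and C8-S7 drops to a single bond in `CS[C:8](=[O:2])[SH:7]`. The former H9 now sits on S7. At the saddle point the reacting atoms form a ring of six atoms: H9, C9, C3, O2, C8 and S7.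

I fix the geometries next. The saddle point and the minima on both sides are optimised at B3LYP-D3(BJ)/def2-SVP, in gas phase. Every other level is a single point on those geometries. What barrier does each level give? Which way does each shift go, and by how much? Unless something else is named, barriers are counted from the reactant at its lowest located minimum and given in electronic energy, in the gas phase, at B3LYP-D3(BJ)/def2-SVP.

At the geometry's own level I start with a barrier of 34.9 kcal/mol at B3LYP-D3(BJ)/def2-SVP in the gas phase, in electronic energy, above the reactant at its lowest located minimum. The basis set changes next, and the calculation finds a barrier of 33.1 kcal/mol at B3LYP-D3(BJ)/def2-TZVP//B3LYP-D3(BJ)/def2-SVP in the gas phase, in electronic energy, above the reactant at its lowest located minimum. A different functional with its own basis set gives a barrier of 41.7 kcal/mol at M06-2X/6-311+G(d,p)//B3LYP-D3(BJ)/def2-SVP in the gas phase, in electronic energy, above the reactant at its lowest located minimum.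

Now the two sides of the step. I begin with a reaction energy of 20.4 kcal/mol at B3LYP-D3(BJ)/def2-SVP in the gas phase, in electronic energy, between the separate, relaxed molecules of the two sides. The next single point brings a reaction energy of 14.9 kcal/mol at B3LYP-D3(BJ)/def2-TZVP//B3LYP-D3(BJ)/def2-SVP in the gas phase, in electronic energy, between the separate, relaxed molecules of the two sides. The last one brings a reaction energy of 21.6 kcal/mol at M06-2X/6-311+G(d,p)//B3LYP-D3(BJ)/def2-SVP in the gas phase, in electronic energy, between the separate, relaxed molecules of the two sides.

I return to the barrier and take the shifts in the same order. From B3LYP-D3(BJ)/def2-SVP to B3LYP-D3(BJ)/def2-TZVP//B3LYP-D3(BJ)/def2-SVP the barrier, counted from the reactant at its lowest located minimum, falls by 1.8 kcal/mol; both barriers are in electronic energy in the gas phase. From B3LYP-D3(BJ)/def2-SVP to M06-2X/6-311+G(d,p)//B3LYP-D3(BJ)/def2-SVP the barrier, counted from the reactant at its lowest located minimum, rises by 6.8 kcal/mol; both barriers are in electronic energy in the gas phase.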